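`Cl/[CH:8]=[CH:3]/[CH:7]=[CH2:4].C[C:1](C)=[CH:9]C=O`

The ring in which the bonds change has six atoms at the saddle point, C8, C3, C7, C4, C9 and C1, and the reaction as drawn shows where each of them comes from: `Cl/[CH:8]=[CH:3]/[CH:7]=[CH2:4].C[C:1](C)=[CH:9]C=O>>C[C:1]1(C)[C@@H:8](Cl)[CH:3]=[CH:7][CH2:4][C@H:9]1C=O`.

As drawn, from left to right, this step is a Diels-Alder reaction.

Which bonds change? In `[CH2:4]=[CH:7]/[CH:3]=[CH:8]/Cl` the carbon chain runs C8, C3, C7, C4, with the chlorine on C8. In `C[C:1](C)=[CH:9]C=O` the double bond joins C1, which bears two methyl groups, to C9, which bears the formyl group. Two bonds form, C4-C9 and C8-C1. C7-C3 rises to a double bond, and C3-C8, C4-C7 and C9-C1 each drop to a single bond.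

On which geometries do the energies rest? The saddle point and the minima on both sides were optimised at B3LYP-D3(BJ)/def2-SVP. This saddle point is endo, with formyl as the reference group, and s-cis. Every other level named below is a single point on those geometries.

How high is the barrier at the geometry's own level, and what is the reaction energy? Here the level is B3LYP-D3(BJ)/def2-SVP in the gas phase, energies are told in electronic energy and a barrier is measured from the separated molecules, save where something else is named. The calculation gives a barrier of 14.6 kcal/mol above the separated molecules, in electronic energy at B3LYP-D3(BJ)/def2-SVP in the gas phase. For the step as a whole it has a reaction energy of -39.4 kcal/mol between the separate, relaxed molecules of the two sides, in electronic energy at B3LYP-D3(BJ)/def2-SVP in the gas phase.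

What do the same geometries give when the dispersion term is taken off and the basis set is kept? The saddle point then carries a barrier of 27.9 kcal/mol above the separated molecules, in electronic energy at B3LYP/def2-SVP//B3LYP-D3(BJ)/def2-SVP in the gas phase. Beside it stands a reaction energy of -26.7 kcal/mol between the separate, relaxed molecules of the two sides, in electronic energy at B3LYP/def2-SVP//B3LYP-D3(BJ)/def2-SVP in the gas phase. At B3LYP-D3(BJ)/def2-SVP, in electronic energy, the D3(BJ) dispersion term lowers the barrier, counted from the separated molecules, by 13.3 kcal/mol.

What does the other basis set give with the dispersion term kept? Computed on these geometries is a barrier of 15.5 kcal/mol above the separated molecules, in electronic energy at B3LYP-D3(BJ)/6-31G(d)//B3LYP-D3(BJ)/def2-SVP in the gas phase. The two sides of the step are separated by a reaction energy of -38.2 kcal/mol between the separate, relaxed molecules of the two sides, in electronic energy at B3LYP-D3(BJ)/6-31G(d)//B3LYP-D3(BJ)/def2-SVP in the gas phase. With B3LYP-D3(BJ)/def2-SVP as the reference, B3LYP-D3(BJ)/6-31G(d)//B3LYP-D3(BJ)/def2-SVP moves the barrier, counted from the separated molecules, by no more than 0.9 kcal/mol, in electronic energy in the gas phase: the two values count as about the same.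

And on that basis set with the dispersion term taken off? The saddle point has a barrier of 28.8 kcal/mol above the separated molecules, in electronic energy at B3LYP/6-31G(d)//B3LYP-D3(BJ)/def2-SVP in the gas phase. The step has a reaction energy of -25.6 kcal/mol between the separate, relaxed molecules of the two sides, in electronic energy at B3LYP/6-31G(d)//B3LYP-D3(BJ)/def2-SVP in the gas phase. With B3LYP-D3(BJ)/def2-SVP as the reference, B3LYP/6-31G(d)//B3LYP-D3(BJ)/def2-SVP gives a barrier, counted from the separated molecules, that is 14.2 kcal/mol higher, in electronic energy in the gas phase.

Which values belong to M06-2X/6-31G(d)? Those geometries yield a barrier of 17.3 kcal/mol above the separated molecules, in electronic energy at M06-2X/6-31G(d)//B3LYP-D3(BJ)/def2-SVP in the gas phase. For the step there is a reaction energy of -45.9 kcal/mol between the separate, relaxed molecules of the two sides, in electronic energy at M06-2X/6-31G(d)//B3LYP-D3(BJ)/def2-SVP in the gas phase. With B3LYP-D3(BJ)/def2-SVP as the reference, M06-2X/6-31G(d)//B3LYP-D3(BJ)/def2-SVP gives a barrier, counted from the separated molecules, that is 2.7 kcal/mol higher, in electronic energy in the gas phase.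

And at ωB97M-V/def2-TZVP? The same geometries yield a barrier of 21.3 kcal/mol above the separated molecules, in electronic energy at ωB97M-V/def2-TZVP//B3LYP-D3(BJ)/def2-SVP in the gas phase. It comes with a reaction energy of -42.2 kcal/mol between the separate, relaxed molecules of the two sides, in electronic energy at ωB97M-V/def2-TZVP//B3LYP-D3(BJ)/def2-SVP in the gas phase. With B3LYP-D3(BJ)/def2-SVP as the reference, ωB97M-V/def2-TZVP//B3LYP-D3(BJ)/def2-SVP gives a barrier, counted from the separated molecules, that is 6.7 kcal/mol higher, in electronic energy in the gas phase.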